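Student: Where along its path does the saddle point of this step lie, and how does that stand among steps of its kind?

Tutor: Begin with the groups that sit on the reacting atoms in `F[C:5]F.O=C[C:9](F)=[CH2:4]>>O=C[C@@:9]1(F)[C:5](F)(F)[CH2:4]1`. C5 carries two fluorine atoms and nothing else. C9 carries one fluorine atom and an aldehyde group, and a double bond joins it to C4. C4 is a plain methylene end, with two hydrogens and no other group. The step drawn here, read from left to right, is an addition of a singlet carbene to an alkene (cyclopropanation).

Now walk through the step atom by atom. The carbene `F[C:5]F` brings C5, which stands in the drawing with two bonds, both to fluorine. The alkene `[CH2:4]=[C:9](F)C=O` brings the pair C4 and C9. Two bonds form, and both start from C5: C5-C4 is a new bond to the methylene end, and C5-C9 is a new bond to the carbon that holds the fluorine atom and the aldehyde group. C4-C9 drops to a single bond. It stays in place, and C4, C5 and C9 close a ring of three carbons in the product `O=C[C@]1(F)CC1(F)F`.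

The count of neighbours reads off the same drawing: C5 goes from two to four, C9 from three to four, and C4 from three to four. In the product, C5 holds its two fluorine atoms, C9 holds its fluorine atom and the aldehyde group, and C4 keeps its two hydrogens. No bond to fluorine or hydrogen is made or broken in the drawing, and the carbonyl group on C9 is drawn alike on both sides of the arrow. So the two new bonds end on unlike carbons: C5-C4 on a carbon bearing hydrogens alone, C5-C9 on a carbon bearing fluorine and the aldehyde group. The transition state is s-cis: the oxygen of the carbonyl group on C9 stands on the same side of its bond to C9 as the double bond C4-C9.

How far a bond has come means the share that it has made of its change in Wiberg bond order between the path's two ends; energies are electronic, at B3LYP-D3(BJ)/def2-SVP, in the gas phase, counted from the complex of the two partners. The step has a barrier of 6.6 kcal/mol and a reaction energy of -42.5 kcal/mol. The saddle point in numbers: C5-C4 2.07 Å (bond order 0.38) and C5-C9 2.67 Å (bond order 0.22). On the mean the two forming bonds have come 31% of their way at the saddle point; the 40 steps of its class computed alike show a median of 34%, eight of ten between 24% and 38%: this step lies inside that span. Cut in two at their median reaction energy, -47.4 kcal/mol, these steps part so: the more downhill half has its saddle points at a median of 36%, the other half at 32%: 4 points apart, the more downhill half the further along, but step by step the tie runs the other way (a correlation of +0.31 between reaction energy and progress): in this class the two halves do not part clearly; this step is of the less downhill half. Its class beside two others computed alike, in the order of their median reaction energies; each gives that median and the median of how far the bonds have come at the saddle points: this step's own class, 40 steps: -47.4 kcal/mol, 34%; 181 steps of the kind a Diels-Alder reaction of a 2-pyrone with an alkene: -14.4 kcal/mol, 40%; 354 steps of the kind a four-electron ring opening of a 1-azetine: -6.3 kcal/mol, 47%. Within 10 points of the median of this step's class: there lie eight of ten or more of its steps, and so much a next step of the class has to allow for. At the more reliable ωB97M-V/def2-TZVP the median reaction energy for the Diels-Alder reaction of a 2-pyrone with an alkene would be about -21 kcal/mol in place of -14.4 kcal/mol.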